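Which bonds have to be made and broken in `C[N-:2][N+:9]#[C:4]C(F)(F)F.COC(=O)[C:6]#[N:1]>>COC(=O)[c:6]1[n:2](C)[n:9][c:4](C(F)(F)F)[n:1]1`, and what stands on each side of this step?

Two bonds have to be made, C4-N1 and N2-C6, and no pair of bonded atoms comes apart. On the left, C4 and N9 share a triple bond, and C6 and N1 share another; on the right, each pair stands joined in the ring. As drawn, from left to right, this step is a 1,3-dipolar cycloaddition of a nitrile imine to a nitrile. Take the left side. The nitrile imine is a chain of three reacting atoms, N2, N9 and C4: N2 carries the formal negative charge and a methyl group, N9 carries the formal positive charge, and C4 carries a trifluoromethyl group. The nitrile is a cyano group, C6 and N1, with C6 bonded to the carbonyl carbon of a methyl ester and N1 at the end of the molecule. On the right stands one neutral molecule, a triazole, whose five-membered ring runs C6, N2, N9, C4, N1 and back to C6, which puts three nitrogen atoms and two carbon atoms in it. Neither N9 nor N1 bears a substituent.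

Reaction energies are differences between the separate, relaxed molecules of the two sides; both levels are run on one set of geometries, from B3LYP-D3(BJ)/def2-SVP; all energies are electronic energies in the gas phase. At B3LYP-D3(BJ)/def2-SVP this step's reaction energy is -94.4 kcal/mol; at B3LYP-D3(BJ)/def2-TZVP it is -84.9 kcal/mol: a shift of +9.5 kcal/mol. Among the 63 steps counted for this class, the median shift is +9.2 kcal/mol and eight of ten fall between +8.1 kcal/mol and +10.5 kcal/mol; this step, one of those counted, lies inside that span. For a further step in this class, the reaction energy at B3LYP-D3(BJ)/def2-TZVP is estimated as the one at B3LYP-D3(BJ)/def2-SVP plus 9.2 kcal/mol, usually to within 1.3 kcal/mol, that span's farthest reach from its median; what the margin covers is the shift's spread among the counted steps, not the error of either level. For this step the rule yields -94.4 kcal/mol plus 9.2 kcal/mol, that is -85.2 kcal/mol; at B3LYP-D3(BJ)/def2-TZVP the calculation gives -84.9 kcal/mol, a gap of 0.3 kcal/mol, inside the margin.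

How often such an estimate holds was counted on some computed cases of the class; for further cases it may hold less often.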